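All the forecaster had were the drawn structures, the bonds that change, the level, the medium and the question. It had no energy, no length and no charge from the calculation. Here is the step it looked at: `COC(=O)[CH-:8][S@@+:5](C)[CH2:7][C:3](c1ccco1)=[CH2:6]>>COC(=O)[C@@H:8]([CH2:6][C:3](c1ccco1)=[CH2:7])[S:5]C`.

The step drawn here, read from left to right, is a [2,3]-sigmatropic rearrangement of an allylic sulfonium or ammonium ylide.

Reading the left side: C8 is bonded to the ester group and to S5, and it carries the formal minus charge. S5 carries the formal plus charge and also holds a methyl group and C7. C7 is joined to C3, which bears a furan ring and a double bond to C6. On the right side, C6-C8 is a new bond, C7-S5 is lost, C6-C3 drops to a single bond and C3-C7 rises to a double bond. Neither S5 nor C8 carries a formal charge there.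

The forecaster reasoned that the ester group should spread the negative charge on C8 and make the ylide less nucleophilic. It reasoned that this should push the barrier up, yet it also expected C8 to stay soft and well placed for attack on C6. The forecaster thought that the furan ring should help a little, since the new C3-C7 double bond would come into conjugation with it. The forecaster judged that bond making and bond breaking should be about equally developed at the transition state, and it pictured that transition state as central. It expected C6-C8 to be long and C7-S5 to be stretched beyond a normal single bond. The forecaster concluded with one figure for the barrier and one length for each of these two bonds.

Now the calculation, geometry to begin with. The bond that breaks runs from a C7-S5 distance of 1.95 Å at the reactant end of the path to a C7-S5 distance of 2.24 Å at the transition state. The forecast of 2.30 Å for C7-S5 came out 0.06 Å too long, which counts as a hit.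

The forming bond has two lengths to note: a C6-C8 distance of 1.54 Å at the product end of the path and a C6-C8 distance of 2.62 Å at the transition state. The forecast of 2.35 Å for C6-C8 came out 0.27 Å too short.

How far have the bonds come at that point? The bond orders are of Wiberg's kind, in the IAO basis and the charges are IAO charges, at B3LYP-D3(BJ)/def2-SVP. The two drawn changes stand at a C6-C8 bond order of 0.21 at the transition state and a C7-S5 bond order of 0.47. Inside the allyl unit, the calculation has a C3-C7 bond order of 1.26 and a C6-C3 bond order of 1.57. As fractions of the whole path, C6-C8 has made 17% of its change in bond order, and C7-S5 has made 35% of its change in bond order. On average the two forming and breaking bonds stand at 26% of their change in bond order. C7-S5 is further along than C6-C8 at the transition state. The blind forecast that the transition state would be central does not hold: the saddle point is early.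

The optimised structure has a single imaginary frequency of 220i cm-1. What moves in that mode? C6-C8 makes up 61% of the stretching of the two forming and breaking bonds in the imaginary mode, and C7-S5 makes up 39% of the stretching of the two forming and breaking bonds in the imaginary mode.

Charges next, each atom beside its own starting value. On the sulfur the path has S5 with a charge of 0.74 e at the reactant end of the path, then S5 with a charge of 0.56 e at the transition state. The carbon next to the ester group has C8 with a charge of -0.59 e at the reactant end of the path, then C8 with a charge of -0.48 e at the transition state.

Then the energies. Unless something else is named, barriers are counted from the minimum at the reactant end of the path and given in electronic energy, in the gas phase, at ωB97M-V/def2-TZVP//B3LYP-D3(BJ)/def2-SVP. The overall balance of the step comes to a -40.4 kcal/mol reaction energy between the minima at the two ends of the path, in electronic energy at ωB97M-V/def2-TZVP//B3LYP-D3(BJ)/def2-SVP in the gas phase.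

What does a continuum medium do to the climb? Two cases are worth writing down here. Going from the gas phase to the SMD (solvation model based on density) continuum model of acetonitrile at B3LYP-D3(BJ)/def2-SVP, in electronic energy, lowers the barrier, counted from the reactant at its lowest located minimum, by 2.7 kcal/mol. Going from the gas phase to the SMD (solvation model based on density) continuum model of toluene at B3LYP-D3(BJ)/def2-SVP, in electronic energy, lowers the barrier, counted from the reactant at its lowest located minimum, by 1.8 kcal/mol.

The remaining question is how high the step climbs. Across the methods, keeping the structures of the saddle point and of the minima on both sides as B3LYP-D3(BJ)/def2-SVP gave them, the barrier in electronic energy above the minimum at the reactant end of the path in the gas phase is 1.9 kcal/mol at B3LYP-D3(BJ)/def2-SVP, 3.3 kcal/mol at B3LYP/6-31G(d), 2.1 kcal/mol at B3LYP-D3(BJ)/6-31G(d), 4.7 kcal/mol at M06-2X/6-311+G(d,p) and 7.3 kcal/mol at ωB97M-V/def2-TZVP. The blind forecast of 17.0 kcal/mol for the barrier in electronic energy above the minimum at the reactant end of the path at ωB97M-V/def2-TZVP//B3LYP-D3(BJ)/def2-SVP in the gas phase came out 9.7 kcal/mol too high.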